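As drawn, `CO[c:1]1[cH:2][cH:8]o[cH:4]1.N#Cc1cccc([CH:5]=[O:6])c1>>CO[C:1]1=[CH:2][C@H:8]2O[C@@H:4]1[O:6][C@H:5]2c1cccc(C#N)c1` places a methoxy group on C1, next to the reacting atom C4, and the ring oxygen of the five-membered ring links C4 to the other reacting atom, C8. The second partner reacts through its aldehyde atoms C5 and O6, and C5 carries an aryl ring with a cyano group at the meta position. The drawing has C8-C5 and C4-O6 as new bonds, so two bonds form. C2-C1 rises to a double bond, while C8-C2, C1-C4 and C5-O6 drop to single bonds. The reacting atoms form a ring of six atoms at the transition state, which is endo. The step drawn here, read from left to right, is a hetero-Diels-Alder reaction of a diene with a heterodienophile.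

From the structures one would expect the methoxy group to enrich the ring in electrons and the cyano group to draw electrons from the carbonyl group. The forecaster reasoned that this pairing should ease the step. The forecaster judged that the strong carbon-oxygen pi bond should make the carbonyl group a sluggish partner. The forecaster reasoned that two single bonds replacing two pi bonds should release energy, but it thought the lost stabilisation of the ring and the bridged skeleton should eat into that gain. A net downhill reaction energy was therefore expected.

The setting, unless another is named: electronic energy, ωB97M-V/def2-TZVP//B3LYP-D3(BJ)/def2-SVP, the gas phase, with a barrier measured from the separated molecules. For the climb to the saddle point, the calculation gives a barrier that comes to 22.7 kcal/mol above the separated molecules, in electronic energy at ωB97M-V/def2-TZVP//B3LYP-D3(BJ)/def2-SVP in the gas phase. The blind forecast of 25.0 kcal/mol for the barrier in electronic energy above the separated molecules at ωB97M-V/def2-TZVP//B3LYP-D3(BJ)/def2-SVP in the gas phase was 2.3 kcal/mol too high.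

Other kinds of energy place the same saddle point elsewhere. Zero-point energy is the first term to enter, giving a barrier that comes to 24.1 kcal/mol above the separated molecules, in electronic energy with zero-point energy at ωB97M-V/def2-TZVP//B3LYP-D3(BJ)/def2-SVP in the gas phase. Enthalpy brings a barrier that comes to 23.5 kcal/mol above the separated molecules, in enthalpy at ωB97M-V/def2-TZVP//B3LYP-D3(BJ)/def2-SVP in the gas phase. The harmonic free energy comes to a barrier that comes to 37.2 kcal/mol above the separated molecules, in free energy (harmonic, 1 atm) at ωB97M-V/def2-TZVP//B3LYP-D3(BJ)/def2-SVP in the gas phase. The treatment of low modes leads to a barrier that comes to 38.3 kcal/mol above the separated molecules, in free energy (low modes after Grimme, 1 atm) at ωB97M-V/def2-TZVP//B3LYP-D3(BJ)/def2-SVP in the gas phase. For dissolved species, the standard state of a free energy is the fixed reference concentration at which each species is counted. Changing to the molar standard state brings a barrier that comes to 35.3 kcal/mol above the separated molecules, in free energy (harmonic, 1 M) at ωB97M-V/def2-TZVP//B3LYP-D3(BJ)/def2-SVP in the gas phase. With the low modes treated as well, that state yields a barrier that comes to 36.5 kcal/mol above the separated molecules, in free energy (low modes after Grimme, 1 M) at ωB97M-V/def2-TZVP//B3LYP-D3(BJ)/def2-SVP in the gas phase.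

The level of theory comes next. The barrier in electronic energy above the separated molecules in the gas phase, always with the saddle point and the minima on both sides as optimised at B3LYP-D3(BJ)/def2-SVP, comes to 21.7 kcal/mol at B3LYP-D3(BJ)/def2-SVP, 24.9 kcal/mol at B3LYP-D3(BJ)/def2-TZVP, 24.1 kcal/mol at M06-2X/def2-TZVP and 22.7 kcal/mol at ωB97M-V/def2-TZVP. With B3LYP-D3(BJ)/def2-SVP as the reference, B3LYP-D3(BJ)/def2-TZVP//B3LYP-D3(BJ)/def2-SVP gives a barrier, counted from the separated molecules, that is 3.2 kcal/mol higher, in electronic energy in the gas phase, and with B3LYP-D3(BJ)/def2-SVP as the reference, M06-2X/def2-TZVP//B3LYP-D3(BJ)/def2-SVP gives a barrier, counted from the separated molecules, that is 2.4 kcal/mol higher, in electronic energy in the gas phase.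

At B3LYP-D3(BJ)/def2-SVP, in electronic energy, a conductor-like polarizable continuum model of acetonitrile in place of the gas phase moves the barrier, counted from the separated molecules, by 0.5 kcal/mol: the two values count as about the same, and at B3LYP-D3(BJ)/def2-SVP, in electronic energy, the SMD (solvation model based on density) continuum model of acetonitrile in place of the gas phase moves the barrier, counted from the separated molecules, by 0.0 kcal/mol: the two values count as about the same. At B3LYP-D3(BJ)/def2-SVP, in electronic energy, a conductor-like polarizable continuum model of toluene in place of the gas phase moves the barrier, counted from the separated molecules, by 0.3 kcal/mol: the two values count as about the same, and at B3LYP-D3(BJ)/def2-SVP, in electronic energy, the SMD (solvation model based on density) continuum model of toluene in place of the gas phase moves the barrier, counted from the separated molecules, by 0.3 kcal/mol: the two values count as about the same.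

The step leads to the bridged product. It closes with a reaction energy of -3.9 kcal/mol between the separate, relaxed molecules of the two sides, in electronic energy at ωB97M-V/def2-TZVP//B3LYP-D3(BJ)/def2-SVP in the gas phase. The blind forecast of -8.0 kcal/mol for the reaction energy in electronic energy between the separate, relaxed molecules of the two sides at ωB97M-V/def2-TZVP//B3LYP-D3(BJ)/def2-SVP in the gas phase was 4.1 kcal/mol too low. The path has a reaction energy of 8.0 kcal/mol between the minima at the two ends of the path, in electronic energy at ωB97M-V/def2-TZVP//B3LYP-D3(BJ)/def2-SVP in the gas phase. The same path shows a reaction energy of 15.5 kcal/mol between the minima at the two ends of the path, in electronic energy at B3LYP-D3(BJ)/def2-SVP in the gas phase.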